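Notes to self on this rearrangement, starting from the drawing. The reactant is `C/[CH:4]=[CH:7]\[CH2:9][O:5]/[CH:6]=[CH:8]/c1ccncc1`. O5 is an ether oxygen sitting between two carbon chains. On one side it is bonded to the methylene carbon C9, which leads on to the alkene carbons C7 and C4, and C4 carries a methyl group. On the other side O5 is bonded to the alkene carbon C6, whose partner C8 carries the pyridyl ring. The product is `C[C@H:4]([CH:7]=[CH2:9])[C@H:8](c1ccncc1)[CH:6]=[O:5]`, an aldehyde with a vinyl group at the other end.

Reading reactant against product gives the bookkeeping. C8-C4 forms. O5-C9 breaks. C6-O5 rises to a double bond and C9-C7 rises to a double bond. C8-C6 drops to a single bond, and C7-C4 drops to a single bond. At the transition state the reacting atoms form a ring of six atoms, and the shape on this path is a boat.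

What would one say from the structures alone? The forecaster reasoned that a cyclic shift of this kind would pass through a single transition state with no intermediate, so the path should run in one stage. The forecaster argued that the pyridyl ring on C8 could spread out whatever radical or charge character builds at that end. It reasoned that the carbon-oxygen bond would be the weakest link, so its breaking was expected to run in front of the carbon-carbon bond making. The forecaster judged that the overall bonding change should stand at about its midpoint at the top, so a central transition state was expected. For the height, the forecaster thought that a boat should cost extra over a chair through eclipsing and flagpole contacts. It reasoned further that the cis methyl on C4 would sit near the other side of the ring, and that the barrier should therefore come out above a plain chair value.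

Now along the path. Two conventions to fix: the bond orders are of Wiberg's kind, in the IAO basis, and energies are given in electronic energy at B3LYP-D3(BJ)/def2-SVP in the gas phase, unless something else is named, and a barrier is counted from the minimum at the reactant end of the path.

The place to look is the top of the profile, with an eye on both sigma bonds: at 39% of the stretch of the path in which the bonds change the electronic energy at B3LYP-D3(BJ)/def2-SVP in the gas phase is 29.8 kcal/mol above the minimum at the reactant end of the path, with C8-C4 at 2.52 Å (bond order 0.22), O5-C9 at 2.06 Å (0.33). That top corresponds to a 29.8 kcal/mol barrier in electronic energy above the minimum at the reactant end of the path at B3LYP-D3(BJ)/def2-SVP in the gas phase. A single-point energy on the same geometry yields a 36.3 kcal/mol barrier in electronic energy above the minimum at the reactant end of the path at ωB97M-V/def2-TZVP//B3LYP-D3(BJ)/def2-SVP in the gas phase. On the height, the blind forecast of 32.0 kcal/mol for the barrier in electronic energy above the minimum at the reactant end of the path at B3LYP-D3(BJ)/def2-SVP in the gas phase lies 2.2 kcal/mol over the calculated value. The blind forecast that the transition state would be central holds: judged by how far the bond changes have come, the transition state is central.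

Next thing to check is which sigma bond moves when. As to the sequence, the forecast that O5-C9 would change before C8-C4 along the path holds: along the path O5-C9 changes before C8-C4. Regarding the shape of the profile, the forecast that the path would run in one stage holds: along the path the bonds change in one stage.

What is left is the product end, where the thing to inspect is the carbon-carbon distance against the carbon-oxygen one: at 99% of the stretch of the path in which the bonds change the electronic energy at B3LYP-D3(BJ)/def2-SVP in the gas phase is 5.7 kcal/mol above the minimum at the reactant end of the path, with C8-C4 at 1.70 Å (bond order 0.87), O5-C9 at 2.58 Å (0.02).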